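In the reaction as drawn, `COC[N+:4]([B-:3](Cl)(Cl)[CH2:8][CH:7]=[CH2:5])=[CH2:2]>>COC[N:4]([B:3](Cl)Cl)[CH2:2][CH2:5][CH:7]=[CH2:8]`, two chlorine atoms and an allyl chain sit on B3, while the adjacent N4 bears a methoxymethyl group and is joined by a double bond to C2, a methylene carbon. The step drawn here, read from left to right, is a transfer of the allyl group from boron to the imine carbon within the adduct of an allylborane with an imine, over a ring of six, giving an aminoborane. The allyl chain runs from C8, the methylene carbon bonded to B3, through the methine carbon C7 to the terminal methylene carbon C5, and its double bond is drawn between C7 and C5. The reactant carries a formal negative charge on B3 and a formal positive charge on N4. Across the step, C5-C2 forms and C8-B3 breaks. C5-C7 drops to a single bond, C7-C8 rises to a double bond, and N4-C2 drops to a single bond. In the product, `[CH2:8]=[CH:7][CH2:5][CH2:2][N:4](COC)[B:3](Cl)Cl`, C2 is a methylene group linking N4 to C5, the terminal double bond lies between C7 and C8, and B3, now uncharged, bears two chlorine atoms and N4.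

Barriers from the reactant at its lowest located minimum, in electronic energy, in the gas phase, on geometries optimised at B3LYP-D3(BJ)/def2-SVP. At B3LYP-D3(BJ)/def2-SVP this step's barrier is 5.2 kcal/mol, at B3LYP-D3(BJ)/def2-TZVP 6.8 kcal/mol: a move by +1.6 kcal/mol. In its class the 192 steps computed alike have a median move of +1.4 kcal/mol; between +1.0 kcal/mol and +1.9 kcal/mol fall eight of ten moves: this step lies inside that span. In eight of ten or more of these steps the class's median, added to the barrier at B3LYP-D3(BJ)/def2-SVP, gave the barrier at B3LYP-D3(BJ)/def2-TZVP to within 0.5 kcal/mol: on a next step of the class computed alike allow for that much. This step itself: 5.2 kcal/mol at B3LYP-D3(BJ)/def2-SVP against 6.8 kcal/mol at B3LYP-D3(BJ)/def2-TZVP, 1.6 kcal/mol apart; with the median added 6.6 kcal/mol, 0.2 kcal/mol apart: within the allowance. This step is one of the 192 steps counted.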